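The forecaster pictured an anion meeting a neutral molecule in `c1ccccc1C[C@@H](Oc1c(cc(Cl)cc1)Br)[C:3](=O)[O-:1].C[CH2:2][Br:6]>>c1cc(O[C@H](Cc2ccccc2)[C:3](=O)[O:1][CH2:2]C)c(cc1Cl)Br.[Br-:6]`. The step is a substitution of halide by a carboxylate.

The carboxylate is the substrate, with its formal negative charge on O1, and the other reactant is the bromoethane. As drawn, O1-C2 forms and C2-Br6 breaks, and bromide appears as the second product.

How high should the barrier be? The forecaster reasoned that the isolated molecules would first fall into a strongly attracted pair. It reasoned that the barrier counted from the separated molecules would be much smaller than the climb from that pair. Several things would push the transition state upward. The forecaster argued that a delocalised carboxylate would be a fairly weak nucleophile. It reasoned that the aryloxy group on the neighbouring carbon would weaken it further. It thought that the methyl group on C2 would add some hindrance. Long-range attraction within the large polarisable substrate should pull the other way. The forecaster concluded that the transition state would lie just above the level of the separated molecules.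

How far should the bonds have changed at the saddle point? The forecaster expected the step to release energy because bromide would be a much weaker base than a carboxylate. That should make the transition state somewhat early. The stabilised nucleophile should keep it from being extremely so. C2-Br6 should be stretched past its normal length, and O1-C2 should be long beside the same bond in the product ester.

OrbMol v2 (a neural network potential) provided energies and structures. Values are gas-phase electronic energy, measured from the separated molecules, save where noted.

How high is the climb? The step has a barrier that comes to 8.6 kcal/mol. The blind guess of 5.0 kcal/mol for the barrier came out 3.6 kcal/mol too low. A single initial conformer underlies the barrier.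

What does the saddle point look like? Bond orders (Wiberg) and charges are those of GFN2-xTB. The computed structure shows a bond order of 0.29 for O1-C2 at the saddle and a bond order of 0.55 for C2-Br6. The carboxylate group shows a bond order of 1.41 for C3-O1. Between the two reactants, the substrate has given up charge at the saddle point, and the bromoethane has taken up charge at the transition state.

Now the carbon-bromine bond. The reactant side has C2-Br6 measuring 1.97 Å at the reactant end, and the saddle point has C2-Br6 measuring 2.44 Å at the saddle point. The forecast of 2.37 Å for C2-Br6 was 0.07 Å too short.

The carbon-oxygen bond remains. The product side has an O1-C2 length of 1.45 Å in the path's last minimum, and the saddle point has an O1-C2 length of 2.07 Å at the saddle. The forecast of 2.05 Å for O1-C2 lay 0.02 Å too short. The potential imitates ωB97M-V/def2-TZVPD.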